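Difluoromethyl member, then 3-furyl member: `O=[C:1]1[O:3][CH2:9][CH:5]=[CH:8][C@H:2]1C(F)F>>O=[C:1]=[O:3].FC(F)/[CH:2]=[CH:8]\[CH:5]=[CH2:9]` and `O=[C:1]1[O:3][CH2:9][CH:5]=[CH:8][C@@H:2]1c1ccoc1>>O=[C:1]=[O:3].c1cc(/[CH:2]=[CH:8]\[CH:5]=[CH2:9])co1`. Each of the two reactions drawn here, read from left to right, is a retro-hetero-Diels-Alder loss of carbon dioxide from a 3,6-dihydro-2-pyranone to a diene.

What stays the same in both: the ring skeleton and every atom label. Each reactant is a six-membered cyclic ester with one carbon-carbon double bond in the ring. Going round it: C1 is the carbonyl carbon, single-bonded to the ring oxygen O3; O3 is bonded to the methylene carbon C9; C9 to C5; C5 is double-bonded to C8; C8 to C2; and C2 closes the ring back onto C1. Two bonds break, C2-C1 and C9-O3, which cuts the ring into two fragments. No new bond joins atoms that were apart. O3-C1 rises to a double bond, C2-C8 rises to a double bond, C5-C9 rises to a double bond, and C8-C5 drops to a single bond. The one thing that differs is the group on C2: a difluoromethyl group in the difluoromethyl member, and a furan ring bonded through a ring carbon in the 3-furyl member. Either way the group sits directly on a reacting atom, C2, one end of the breaking C2-C1 bond. The products are carbon dioxide, built from C1, O3 and the carbonyl oxygen, and a diene running C2, C8, C5, C9, with the varied group on C2 and a methylene end at C9.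

The barriers are told at B3LYP-D3(BJ)/def2-SVP, in the gas phase, all of them; the two barriers have one kind of zero: the reactant at its lowest located minimum; at 1.0 kcal/mol or less a gap counts as too close to call; both kinds of energy are asked on one set of geometries, optimised at B3LYP-D3(BJ)/def2-SVP, with the harmonic frequencies from there; a free energy here means 298.15 K and an ideal gas at 1 atm for every molecule. In electronic energy the barrier is 47.8 kcal/mol for the difluoromethyl member and 40.8 kcal/mol for the 3-furyl member: the 3-furyl member has the lower one, by 7.0 kcal/mol. The difluoromethyl member comes to a barrier of 45.6 kcal/mol in free energy, the 3-furyl member to one of 38.7 kcal/mol; the 3-furyl member's is the lower by 6.9 kcal/mol. With the change of the kind of energy the difluoromethyl member's barrier moves by -2.2 kcal/mol and the 3-furyl member's by -2.1 kcal/mol: the gap (the 3-furyl member's barrier less the difluoromethyl member's) goes from -7.0 kcal/mol to -6.9 kcal/mol and so moves by 0.1 kcal/mol. For the 387 pairs counted in this class, which 306 reactions make up, the sizes of the moves have these medians: 2.1 kcal/mol for a barrier, 0.5 kcal/mol for a gap; for eight of ten gaps the move is 1.1 kcal/mol or less; 267 of the pairs have a gap that is called in electronic energy: in free energy the order is kept in 242 of these, turned round in 1 and too close to call in 24; this pair is one of those counted. As for a further pair of this class, carry the gap over from electronic energy to free energy unchanged and allow 1.1 kcal/mol, which covers eight cases of ten; against a gap's 0.5 kcal/mol, a barrier's own median move is 2.1 kcal/mol: twice as much or more; how true the harmonic treatment is lies outside these numbers. Worked on this pair: a move of 0.1 kcal/mol, within the 1.1 kcal/mol that eight of ten keep; the 3-furyl member has the lower barrier in electronic energy and in free energy alike: the order holds.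

How often such an estimate holds was counted on some computed cases of the class; for further cases it may hold less often.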